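The forecaster had the drawn structures, the list of bonds that change, and the method to be used. It had no number from the calculation. The whole change reads `CC(C)(C)[CH:3]=[N+:8]=[N-:4].FC(F)(F)[C:9]#[CH:6]>>CC(C)(C)[C@@H:3]1[N:8]=[N:4][CH:6]=[C:9]1C(F)(F)F`, and partner A is `CC(C)(C)[CH:3]=[N+:8]=[N-:4]`, which bears C3, N4 and N8, and partner B is `[CH:6]#[C:9]C(F)(F)F`, which bears C6 and C9. As drawn, C3-C9 forms and N4-C6 forms, and a five-membered ring results that carries the tert-butyl group on C3 and the trifluoromethyl group on C9.

The forecaster reasoned that the tert-butyl group would push up the filled orbital of the diazo compound and make C3 its nucleophilic end. It thought that the trifluoromethyl group would pull down the empty orbital of the alkyne and leave C9 as the carbon that such a nucleophile should go for (probably a mistaken choice of carbon, as this group usually makes the terminal carbon, C6, the electrophilic end). From this the forecaster concluded that C3-C9 should be the tighter contact at the transition state, and that N4-C6 should still be clearly longer there. The forecaster argued that bringing the two large groups next to each other should cost some energy, and that counting from a weakly bound complex should add to the barrier. It reasoned that a well-matched ring closure with a large release of energy should still pass over an early transition state. On the barrier the forecaster expected a value on the low side for a ring closure of this kind.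

Now to the optimised saddle point, where the reacting atoms form a ring of five. The carbon-carbon contact comes out as a C3-C9 distance of 2.33 Å at the transition state; the forecast of 2.25 Å for C3-C9 came out 0.08 Å too short, which counts as a hit. Across the ring, the calculation finds an N4-C6 distance of 2.29 Å. The forecast of 2.55 Å for N4-C6 came out 0.26 Å too long. For scale, the finished ring has a C3-C9 distance of 1.50 Å at the product end of the path and an N4-C6 distance of 1.42 Å.

The next question is how far the bonding has come at that point. A word on definitions: bond orders are Wiberg bond orders in the IAO basis and charges are IAO charges, at B3LYP-D3(BJ)/def2-SVP. By that count, C3-C9 stands at 26% of its change in bond order at the transition state, and N4-C6 stands at 23% of its change in bond order. Electron density has moved between the molecules as well: partner A has given up 0.17 e of charge at the transition state. On the position of the saddle point along the path, the blind forecast that the transition state would be early holds: this is an early transition state.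

That leaves the energies, and the convention comes before them: what follows is electronic energy with zero-point energy at ωB97M-V/def2-TZVP on geometries from B3LYP-D3(BJ)/def2-SVP in the gas phase wherever nothing else is named, with each barrier counted from the complex of the two partners. Ring closure comes with a -54.7 kcal/mol reaction energy in electronic energy with zero-point energy between the minima at the two ends of the path at ωB97M-V/def2-TZVP//B3LYP-D3(BJ)/def2-SVP in the gas phase. The cost of bending each molecule can be set against what they get back from each other: the 13.4 kcal/mol of electronic energy to distort partner A, the 10.9 kcal/mol of electronic energy to distort partner B and the electronic interaction energy of -20.7 kcal/mol between them add up to the barrier of 3.6 kcal/mol in electronic energy above the separated molecules at B3LYP-D3(BJ)/def2-SVP in the gas phase. The climb to the saddle point comes out as a barrier of 13.4 kcal/mol in electronic energy with zero-point energy above the complex of the two partners at ωB97M-V/def2-TZVP//B3LYP-D3(BJ)/def2-SVP in the gas phase. The blind forecast of 12.0 kcal/mol for the barrier in electronic energy with zero-point energy above the complex of the two partners at ωB97M-V/def2-TZVP//B3LYP-D3(BJ)/def2-SVP in the gas phase came out 1.4 kcal/mol too low, which counts as a hit.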